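`C/[N:8]=[C:1](C)\[C:5](N)=[C:4](/C)N`

Look at the ring of four atoms at the saddle point of this step: N8, C1, C5 and C4. Which reaction does it belong to? Here it is, as drawn: `C/[N:8]=[C:1](C)\[C:5](N)=[C:4](/C)N>>C[N:8]1[C:1](C)=[C:5](N)[C:4]1(C)N`.

Read the left side with me. N8 carries a methyl group and is double-bonded to C1, which carries a methyl group of its own. C1 is joined by a single bond to C5. C5 carries an amino group and is double-bonded to C4, which holds a methyl group and an amino group of its own.

Now the right side. What has changed? C4-N8 forms as a new bond, and the product has a ring of four atoms. C1-N8 drops to a single bond. C5-C4 drops to a single bond. C5-C1 rises to a double bond. Count with me: one bond forms, nothing breaks, and three bonds change order.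

Where do the structures of the path come from? The saddle point and the minima on both sides were optimised at B3LYP-D3(BJ)/def2-SVP, in the gas phase. Every other level you meet today is a single point on those geometries.

That leaves three open questions. How high is the barrier at the geometry's own level? What does each other level give for the barrier and for the reaction energy? And how far does each barrier lie from the one at the geometry's own level?

You need one convention for all that comes: barriers are counted from the minimum at the reactant end of the path; unless something else is named they are given in electronic energy, in the gas phase, at B3LYP-D3(BJ)/def2-SVP.

How high is the saddle point, then? The calculation finds a barrier in electronic energy above the minimum at the reactant end of the path at B3LYP-D3(BJ)/def2-SVP in the gas phase that comes to 42.0 kcal/mol. And the two ends of the path, set against each other? For those minima you get a reaction energy in electronic energy between the minima at the two ends of the path at B3LYP-D3(BJ)/def2-SVP in the gas phase that comes to 16.8 kcal/mol.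

Now the other levels, one name at a time. Take B3LYP/def2-SVP. What barrier comes out? You read a barrier in electronic energy above the minimum at the reactant end of the path at B3LYP/def2-SVP//B3LYP-D3(BJ)/def2-SVP in the gas phase that comes to 42.2 kcal/mol. Beside it stands a reaction energy in electronic energy between the minima at the two ends of the path at B3LYP/def2-SVP//B3LYP-D3(BJ)/def2-SVP in the gas phase that comes to 16.1 kcal/mol. How far has the barrier moved? Set against B3LYP-D3(BJ)/def2-SVP, B3LYP/def2-SVP//B3LYP-D3(BJ)/def2-SVP moves the barrier, counted from the minimum at the reactant end of the path, by 0.1 kcal/mol, which counts as about the same, both in electronic energy in the gas phase.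

Turn to M06-2X/def2-TZVP. What is the barrier now? On those same geometries you read a barrier in electronic energy above the minimum at the reactant end of the path at M06-2X/def2-TZVP//B3LYP-D3(BJ)/def2-SVP in the gas phase that comes to 46.6 kcal/mol. For the two minima you find a reaction energy in electronic energy between the minima at the two ends of the path at M06-2X/def2-TZVP//B3LYP-D3(BJ)/def2-SVP in the gas phase that comes to 16.1 kcal/mol. And the shift? Set against B3LYP-D3(BJ)/def2-SVP, M06-2X/def2-TZVP//B3LYP-D3(BJ)/def2-SVP raises the barrier, counted from the minimum at the reactant end of the path, by 4.6 kcal/mol, both in electronic energy in the gas phase.

One level remains. What does the saddle point cost here? Your answer is a barrier in electronic energy above the minimum at the reactant end of the path at ωB97M-V/def2-TZVP//B3LYP-D3(BJ)/def2-SVP in the gas phase that comes to 44.8 kcal/mol. With it comes a reaction energy in electronic energy between the minima at the two ends of the path at ωB97M-V/def2-TZVP//B3LYP-D3(BJ)/def2-SVP in the gas phase that comes to 14.7 kcal/mol. One last shift to read: set against B3LYP-D3(BJ)/def2-SVP, ωB97M-V/def2-TZVP//B3LYP-D3(BJ)/def2-SVP raises the barrier, counted from the minimum at the reactant end of the path, by 2.8 kcal/mol, both in electronic energy in the gas phase.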